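`C[C:1](C)([N:2]=[C:6](N)N)[OH:3]`

A: Start with the bonds. C6-O3 forms and C1-O3 breaks: the hydroxyl group leaves one carbon and arrives at another. Between the two carbons sits N2.

B: Show me both ends.

A: The reactant is `C[C:1](C)([N:2]=[C:6](N)N)[OH:3]`, the product `C[C:1](C)=[N:2][C:6](N)(N)[OH:3]`. In the reactant C1 carries two methyl groups, the hydroxyl oxygen O3 and N2. C6 carries two amino groups and is drawn with a double bond to N2.

B: And the drawn double bond changes sides?

A: Yes. C6-N2 drops to a single bond, and C1-N2 rises to a double bond. In the product C6 holds the two amino groups, O3 and N2.

B: Which atoms take part at the saddle point?

A: C1, N2, C6 and O3. At the saddle point the reacting atoms form a ring of four atoms.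

B: The hydrogen stays on O3 throughout, as drawn?

A: As drawn, yes: O3 is a hydroxyl oxygen at both ends.

B: Then the questions. How high is the barrier? What does it become when other levels are applied to the same optimised structures? What does the dispersion term do to it?

A: The convention comes ahead of any energy: the level is B3LYP-D3(BJ)/def2-SVP in the gas phase and the energies are given in electronic energy, unless something else is named; a barrier is counted from the minimum at the reactant end of the path. The saddle point and the minima on both sides were optimised there, and the other levels are single points on those structures.

B: Begin with the dispersion term, then.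

A: In the calculation, at B3LYP-D3(BJ)/def2-SVP, in electronic energy, the D3(BJ) dispersion term lowers the barrier, counted from the minimum at the reactant end of the path, by 1.1 kcal/mol.

B: And the remaining level?

A: For this saddle point, going from B3LYP-D3(BJ)/def2-SVP to ωB97M-V/def2-TZVP//B3LYP-D3(BJ)/def2-SVP, in electronic energy in the gas phase, raises the barrier, counted from the minimum at the reactant end of the path, by 1.3 kcal/mol.

B: Now the barriers themselves, level by level.

A: The optimisation level itself yields a barrier of 63.4 kcal/mol in electronic energy above the minimum at the reactant end of the path at B3LYP-D3(BJ)/def2-SVP in the gas phase.

B: With the dispersion term left out?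

A: The single points give a barrier of 64.5 kcal/mol in electronic energy above the minimum at the reactant end of the path at B3LYP/def2-SVP//B3LYP-D3(BJ)/def2-SVP in the gas phase.

B: And the last one?

A: There the hydroxyl shift has a barrier of 64.7 kcal/mol in electronic energy above the minimum at the reactant end of the path at ωB97M-V/def2-TZVP//B3LYP-D3(BJ)/def2-SVP in the gas phase.

B: What separates the two minima?

A: At the optimisation level the result is a reaction energy of 16.2 kcal/mol in electronic energy between the minima at the two ends of the path at B3LYP-D3(BJ)/def2-SVP in the gas phase.

B: The dispersion-free single points?

A: They give a reaction energy of 16.1 kcal/mol in electronic energy between the minima at the two ends of the path at B3LYP/def2-SVP//B3LYP-D3(BJ)/def2-SVP in the gas phase.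

B: And the third level?

A: The two ends are separated by a reaction energy of 14.6 kcal/mol in electronic energy between the minima at the two ends of the path at ωB97M-V/def2-TZVP//B3LYP-D3(BJ)/def2-SVP in the gas phase.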